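Two bonds have to be made in `C=C[C:2]#[N+:1][O-:6].CC(=O)[C:3]1=[CH:8]C(=O)C=CC1=O>>C=C[C:2]1=[N:1][O:6][C@:3]2(C(C)=O)C(=O)C=CC(=O)[C@H:8]12`: C2-C8 and O6-C3. The step drawn here, read from left to right, is a 1,3-dipolar cycloaddition of a nitrile oxide to an alkene. I go through the structures atom by atom, and I name only what is drawn. On the left, C2 carries the vinyl group and is triple-bonded to N1, and N1 is bonded to O6. N1 bears the formal positive charge and O6 the formal negative charge. The second molecule is a six-membered ring with two ring carbonyl groups. C3 carries the acetyl group, C8 carries a hydrogen, and the two share a ring double bond. No bond has to break outright. C8-C3 drops to a single bond. C2-N1 is drawn triple on the left and double on the right. N1 and O6 stay joined, and both formal charges are gone on the right. The vinyl group stays on C2. C2, N1, O6, C3 and C8 now form a five-membered ring, and it shares C3 and C8 with the six-membered ring. On the right, C3 holds O6, the acetyl group and two ring carbons, and C8 holds C2, C3, a ring carbon and its hydrogen. That is the drawing done, and I move on to energies and bonds.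

I need my measures now. Energies are given in electronic energy at B3LYP-D3(BJ)/def2-SVP in the gas phase, unless something else is named, and a barrier is counted from the complex of the two partners. The bond orders are of Wiberg's kind, in the IAO basis and the charges are IAO charges.

I watch C2-C8 and O6-C3 on the way up. In the calculation, the point at 25% of the stretch of the path in which the bonds change has an electronic energy at B3LYP-D3(BJ)/def2-SVP in the gas phase of 10.0 kcal/mol above the complex of the two partners, with 2.22 Å for C2-C8 (bond order 0.23), 2.40 Å for O6-C3 (0.13).

Where does the transition state lie? The transition state comes at 34% of the stretch of the path in which the bonds change. How high is that point? The calculation puts the climb at a 10.8 kcal/mol barrier in electronic energy above the complex of the two partners at B3LYP-D3(BJ)/def2-SVP in the gas phase. Beside it stands a 13.8 kcal/mol barrier in electronic energy above the complex of the two partners at ωB97M-V/def2-TZVP//B3LYP-D3(BJ)/def2-SVP in the gas phase.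

How far have the two forming bonds come there? Early or late is judged here by the bond orders: on average the two forming bonds have come 28% of their way at the transition state (early under 40%, late over 60%), which makes it early; the place on the way, in per cent of the stretch, is a second measure. Which of the two has come further? At the transition state, O6-C3 is less advanced than C2-C8.

Do C2-C8 and O6-C3 change together or one after the other? Along the path C2-C8 changes before O6-C3. The path runs in one stage.

Beyond the top I check C2-C8 and O6-C3 again. The point at 48% of the stretch of the path in which the bonds change has an electronic energy at B3LYP-D3(BJ)/def2-SVP in the gas phase of 8.0 kcal/mol above the complex of the two partners, with 1.90 Å for C2-C8 (bond order 0.58), 2.22 Å for O6-C3 (0.31). At 48% of that stretch the path is not yet at its end: the energy there lies 32.7 kcal/mol above the minimum at the product end of the path. The whole step comes to a reaction energy of -24.7 kcal/mol in electronic energy between the minima at the two ends of the path at B3LYP-D3(BJ)/def2-SVP in the gas phase. For steps of this kind the more reliable ωB97M-V/def2-TZVP puts the reaction energy about 10 kcal/mol lower than B3LYP-D3(BJ)/def2-SVP does, which would make it about -35 kcal/mol for this step.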